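The trimethylsilyl member: `C[Si](C)(C)/[CH:3]=[CH:4]/[CH2:5][B:9](Cl)Cl>>C[Si](C)(C)[C@H:3]([CH:4]=[CH2:5])[B:9](Cl)Cl`. The cyanomethyl member: `N#CC/[CH:3]=[CH:4]/[CH2:5][B:9](Cl)Cl>>N#CC[C@H:3]([CH:4]=[CH2:5])[B:9](Cl)Cl`. Read from left to right, both reactions drawn here are of one class: each is a 1,3-borotropic shift of an allylboron compound.

Both reactions start from the same reacting frame: a chain of three carbon atoms, C3, C4 and C5, with a double bond between C3 and C4 and a boron atom, B9, attached to the methylene end C5. B9 carries two chlorine atoms, and these stay on it in both reactions. The bond changes are also the same in the trimethylsilyl member and the cyanomethyl member. B9-C3 forms and B9-C5 breaks, so boron ends up bonded to the opposite end of the chain. C4-C3 drops to a single bond, and C5-C4 rises to a double bond. One group is changed, and it sits on C3, the atom that gains the bond to boron. In the trimethylsilyl member, C3 carries a silicon atom bearing three methyl groups. In the cyanomethyl member, C3 carries a methylene carbon bearing a cyano group. This group stays on C3 in the reaction. Each product is again an allylboron compound: C3 now carries hydrogen, B9, the changed group and a vinyl group made up of C4 and C5. C3 is therefore a stereocentre, and each product is drawn as one configuration.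

The two barriers have the same kind of zero: the reactant at its lowest located minimum; the level and the medium stay the same throughout: B3LYP-D3(BJ)/def2-SVP, in the gas phase; the geometries come from B3LYP-D3(BJ)/def2-SVP for both kinds of energy, the harmonic frequencies from the same level; no lower barrier is named where the two lie within 1.0 kcal/mol; 298.15 K and 1 atm, ideal gas, are the conditions of the free energies. The trimethylsilyl member's barrier stands at 21.2 kcal/mol and the cyanomethyl member's at 24.7 kcal/mol in electronic energy: the trimethylsilyl member has the lower barrier, by 3.5 kcal/mol. The trimethylsilyl member comes to a barrier of 23.8 kcal/mol in free energy, the cyanomethyl member to one of 26.9 kcal/mol; the gap is 3.1 kcal/mol, and the lower barrier is the trimethylsilyl member's. With the change of the kind of energy the trimethylsilyl member's barrier moves by +2.6 kcal/mol and the cyanomethyl member's by +2.2 kcal/mol; the gap, the cyanomethyl member's barrier less the trimethylsilyl member's, goes from +3.5 kcal/mol to +3.1 kcal/mol: a move of 0.4 kcal/mol. For the 130 pairs counted in this class, which 95 reactions make up, by size, the median move is 2.2 kcal/mol for a barrier and 0.5 kcal/mol for a gap, and eight gaps of ten move by 0.9 kcal/mol or less; where the gap is called in electronic energy, in 88 pairs, the order holds in free energy in 82, turns in none and is too close to call in 6; the count takes in this pair too. If a further pair of this class is in question, the gap in electronic energy carries over to free energy as it is, within 0.9 kcal/mol in eight cases of ten; the barriers themselves move at least twice as far: 2.2 kcal/mol in the median against 0.5 kcal/mol; these numbers are on the change of the kind of energy alone, not on how true the harmonic treatment is. The gap of this pair moves by 0.4 kcal/mol, which lies within the 0.9 kcal/mol that covers eight cases of ten; the pair's order holds: the trimethylsilyl member has the lower barrier in electronic energy and in free energy.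

How often such an estimate holds was counted on some computed cases of the class; for further cases it may hold less often.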